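`O=C1C[C@H]2[C@H]3C(C)(C)C[C@]2([C:4]1=[CH2:7])[C@H](CC3)C.[C:3](F)(F)F`

The two bonds at issue are C7-C3 and C7-C4, in the step `O=C1C[C@H]2[C@H]3C(C)(C)C[C@]2([C:4]1=[CH2:7])[C@H](CC3)C.[C:3](F)(F)F>>[C@@H]12[C@@H]3CC(=O)[C:4]([CH2:7][C:3](F)(F)F)[C@]3([C@@H](C)CC1)CC2(C)C`. C7-C3 forms between the methylene carbon C7 and C3, the carbon of the trifluoromethyl radical, and C7-C4 turns into a single bond; nothing is drawn as broken. The drawing shows an addition of a carbon radical to the methylene end of an alkene that bears a carbonyl group. In the substrate, C4 stands between the carbonyl carbon and a ring carbon that bears no hydrogen, while C7 bears only its two hydrogens. C3 bears three fluorine atoms and the unpaired electron. In the product as drawn, the unpaired electron stands on C4, next to the carbonyl group, and C7 is a methylene link between C4 and C3.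

Two questions about the geometry of the saddle point are open. How far apart are C7 and C3 there? What length does C7-C4 have in that structure, set beside the reactant? The transition state shows C7-C3 at 2.55 Å at the saddle point, with C7-C4 measuring 1.33 Å in the transition structure. The reactant has C7-C4 measuring 1.33 Å at the path's start. On the other side of the step, the product has a C7-C3 separation of 1.51 Å at the end of the path and C7-C4 measuring 1.49 Å at the product end.

Lengths alone do not give an energy. Whether the neighbours of C4 bear on the height of the barrier is a question that this one case leaves open, with no second substrate to compare. How high is the barrier, and where does the step finish in energy? For the energies, barriers count from the two partners' complex, in gas-phase free energy (low modes after Grimme, 1 atm and 298 K). The origin of the structures and energies is the neural network potential OrbMol v2. The calculation yields a barrier of 2.3 kcal/mol. For the step as a whole, the computed figure is a reaction energy of -41.9 kcal/mol between the path's two minima. The start is one located arrangement of the partners, in one conformer, which need not be the lowest. The potential aims to copy ωB97M-V in def2-TZVPD.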